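How high is the barrier of this step, and how far does the number differ from one level of theory to another?

Let us look at the reactant, `C[C:6](=[O:5])[C@@H:9](C)[C:2]#N`. C6 is a carbonyl carbon: it carries a methyl group and the oxygen O5. Next to it stands C9, which carries a hydrogen, a methyl group and the cyano group, attached through its carbon C2. Now set the product beside it, in the whole step as drawn: `C[C:6](=[O:5])[C@@H:9](C)[C:2]#N>>C/[C:6]([O:5][C:2]#N)=[CH:9]\C`.

Compare the two ends atom by atom. The cyano group has left C9 and sits on O5 in the product. C9-C2 breaks and C2-O5 forms. C9-C6 rises to a double bond and C6-O5 drops to a single bond. The two methyl groups and the hydrogen on C9 stay where they were. At the saddle point the reacting atoms C2, O5, C6 and C9 form a ring of four atoms.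

That saddle point and the minima on both sides were optimised at B3LYP-D3(BJ)/def2-SVP, the geometry's own level. Every other level here is a single point on those geometries. Two things are open. How high is the barrier at each level? And how far from the geometry's own level does each of the others stand?

Here is the convention for what comes: the level is B3LYP-D3(BJ)/def2-SVP in the gas phase and the energies are given in electronic energy, unless something else is named; a barrier is counted from the minimum at the reactant end of the path. Begin with the geometry's own level, which has a barrier in electronic energy above the minimum at the reactant end of the path at B3LYP-D3(BJ)/def2-SVP in the gas phase that comes to 81.1 kcal/mol. Next comes a barrier in electronic energy above the minimum at the reactant end of the path at B3LYP/def2-SVP//B3LYP-D3(BJ)/def2-SVP in the gas phase that comes to 80.1 kcal/mol. The two remaining levels use other functionals and another basis set. The calculation reports a barrier in electronic energy above the minimum at the reactant end of the path at M06-2X/def2-TZVP//B3LYP-D3(BJ)/def2-SVP in the gas phase that comes to 84.0 kcal/mol. The fourth level has a barrier in electronic energy above the minimum at the reactant end of the path at ωB97M-V/def2-TZVP//B3LYP-D3(BJ)/def2-SVP in the gas phase that comes to 83.1 kcal/mol.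

Now the other quantity, taken between the two ends of the path. The geometry's own level has a reaction energy of 23.1 kcal/mol in electronic energy between the minima at the two ends of the path at B3LYP-D3(BJ)/def2-SVP in the gas phase. Next comes a reaction energy of 22.2 kcal/mol in electronic energy between the minima at the two ends of the path at B3LYP/def2-SVP//B3LYP-D3(BJ)/def2-SVP in the gas phase. The calculation also reports a reaction energy of 22.6 kcal/mol in electronic energy between the minima at the two ends of the path at M06-2X/def2-TZVP//B3LYP-D3(BJ)/def2-SVP in the gas phase. The fourth level has a reaction energy of 25.5 kcal/mol in electronic energy between the minima at the two ends of the path at ωB97M-V/def2-TZVP//B3LYP-D3(BJ)/def2-SVP in the gas phase.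

That leaves your second question, the distance of the barriers from the geometry's own level. Set against B3LYP-D3(BJ)/def2-SVP, M06-2X/def2-TZVP//B3LYP-D3(BJ)/def2-SVP raises the barrier, counted from the minimum at the reactant end of the path, by 2.9 kcal/mol, both in electronic energy in the gas phase. For the fourth level, set against B3LYP-D3(BJ)/def2-SVP, ωB97M-V/def2-TZVP//B3LYP-D3(BJ)/def2-SVP raises the barrier, counted from the minimum at the reactant end of the path, by 2.1 kcal/mol, both in electronic energy in the gas phase.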